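Let us read the board: `COC(=O)C[N-:5]/[N+:8](C)=[N:9]/C.CC(=O)[C:4]#[CH:7]>>COC(=O)C[N:5]1[N:8](C)[N:9](C)[CH:7]=[C:4]1C(C)=O`. N5 carries the formal negative charge and a methylene that leads on to the ester group. N8, in the middle of the three nitrogens, carries the formal positive charge and a methyl group, and N9 at the other end carries a methyl group too. On the alkyne, C4 bears the acetyl group and C7 is the terminal carbon with its hydrogen. The step drawn here, read from left to right, is a 1,3-dipolar cycloaddition of an azimine to an alkyne. N9-C7 forms, and N5-C4 forms in the same step. The product carries a ring of five atoms, three nitrogens and two carbons, with a carbon-carbon double bond left in it.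

How high should the climb be? The forecaster reasoned that the acetyl group polarises the triple bond and makes C7 the electrophilic position. It expected N5 to be the most nucleophilic end of the dipole. The forecaster concluded that the drawn pairing should cost some energy. It argued that a charge-separated dipole and an activated alkyne should still keep the intrinsic barrier low.

Now we need energies, and what follows is electronic energy at ωB97M-V/def2-TZVP on geometries from B3LYP-D3(BJ)/def2-SVP in the gas phase wherever nothing else is named, with each barrier counted from the separated molecules. The calculation gives an 11.4 kcal/mol barrier in electronic energy above the separated molecules at ωB97M-V/def2-TZVP//B3LYP-D3(BJ)/def2-SVP in the gas phase. The blind forecast of 13.0 kcal/mol for the barrier in electronic energy above the separated molecules at ωB97M-V/def2-TZVP//B3LYP-D3(BJ)/def2-SVP in the gas phase was 1.6 kcal/mol too high, which counts as a hit.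

We keep the same structures on the board and change the method around them. Across the four methods, the barrier in electronic energy above the separated molecules in the gas phase, always with the saddle point and the minima on both sides as optimised at B3LYP-D3(BJ)/def2-SVP, comes to 4.2 kcal/mol at B3LYP-D3(BJ)/def2-SVP, 6.7 kcal/mol at PBE0-D3(BJ)/def2-TZVP, 10.2 kcal/mol at ωB97X-D/6-311+G(d,p) and 11.4 kcal/mol at ωB97M-V/def2-TZVP. Two of those shifts are worth writing out. Going from B3LYP-D3(BJ)/def2-SVP to PBE0-D3(BJ)/def2-TZVP//B3LYP-D3(BJ)/def2-SVP, in electronic energy in the gas phase, raises the barrier, counted from the separated molecules, by 2.5 kcal/mol. On the same footing, going from B3LYP-D3(BJ)/def2-SVP to ωB97X-D/6-311+G(d,p)//B3LYP-D3(BJ)/def2-SVP, in electronic energy in the gas phase, raises the barrier, counted from the separated molecules, by 5.9 kcal/mol.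

What should the step release? The forecaster reasoned that two strong sigma bonds replace two pi bonds, one of them a weak nitrogen-nitrogen pi bond. It also reasoned that the charge separation of the dipole is discharged. The forecaster judged that the ring should gain less than an aromatic product would. It concluded that the step should still be exothermic.

Now we turn to where the step leads. The path ends with a -53.0 kcal/mol reaction energy in electronic energy between the minima at the two ends of the path at ωB97M-V/def2-TZVP//B3LYP-D3(BJ)/def2-SVP in the gas phase. The same path also carries a -54.2 kcal/mol reaction energy in electronic energy between the minima at the two ends of the path at B3LYP-D3(BJ)/def2-SVP in the gas phase. The final entry is a -60.3 kcal/mol reaction energy in electronic energy between the separate, relaxed molecules of the two sides at ωB97M-V/def2-TZVP//B3LYP-D3(BJ)/def2-SVP in the gas phase. The blind forecast of -57.0 kcal/mol for the reaction energy in electronic energy between the separate, relaxed molecules of the two sides at ωB97M-V/def2-TZVP//B3LYP-D3(BJ)/def2-SVP in the gas phase was 3.3 kcal/mol too high.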